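Which groups sit at the reacting atoms? The reactant `C[C:1](=[O:6])[N:2](C)[SiH3:4]` is an acetamide: C1 bears a methyl group and a double bond to O6, and N2 bears C1, a methyl group and a silyl group. The silicon of that group is Si4, and it carries three hydrogens. As drawn, the reaction is `C[C:1](=[O:6])[N:2](C)[SiH3:4]>>C/[C:1]([O:6][SiH3:4])=[N:2]\C`.

As drawn, from left to right, this step is a 1,3-shift of a silyl group from nitrogen to oxygen.

Which bonds change, and between which atoms? Si4-N2 breaks and Si4-O6 forms. Within the unit that links N2 and O6 through C1, C1-O6 drops to a single bond and N2-C1 rises to a double bond.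

What does each reacting atom bear in the product? In `C/[N:2]=[C:1](\C)[O:6][SiH3:4]`, O6 is bonded to C1 and Si4, and N2 bears C1 and its methyl group alone.

Geometries from B3LYP-D3(BJ)/def2-SVP; on them electronic energies in the gas phase, barriers from the reactant at its lowest located minimum.

13.7 kcal/mol at B3LYP-D3(BJ)/def2-SVP, 12.9 kcal/mol at B3LYP-D3(BJ)/def2-TZVP: this step's barrier moves by -0.8 kcal/mol between the two. Among the 185 steps of its class computed alike the median move is -0.5 kcal/mol; between -0.9 kcal/mol and -0.2 kcal/mol lie eight of ten: this step lies inside that span. Take the barrier at B3LYP-D3(BJ)/def2-SVP of a next step computed alike and add the median of its class; the barrier at B3LYP-D3(BJ)/def2-TZVP should lie within 0.4 kcal/mol of that: of the steps counted, eight of ten or more bear that out. This step's own barriers, 13.7 kcal/mol at B3LYP-D3(BJ)/def2-SVP and 12.9 kcal/mol at B3LYP-D3(BJ)/def2-TZVP, differ by 0.8 kcal/mol; adding the median gives 13.2 kcal/mol and leaves 0.3 kcal/mol: within the allowance. The 185 steps counted include this step.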